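`C[C:10]1=[CH:1][C@H:4]2[O:5][C:7](=O)[C@:11]1(C(F)(F)F)[CH:8]=[CH:2]2`

Which bonds have to be made and broken here, around C11, C7, C4 and O5? Read the step as drawn: `C[C:10]1=[CH:1][C@H:4]2[O:5][C:7](=O)[C@:11]1(C(F)(F)F)[CH:8]=[CH:2]2>>O=[C:7]=[O:5].C[c:10]1[c:11](C(F)(F)F)[cH:8][cH:2][cH:4][cH:1]1`. The step drawn here, read from left to right, is a retro-Diels-Alder loss of carbon dioxide from the bicyclic adduct of a 2-pyrone and an alkyne.

Two bonds break: C11-C7 and C4-O5. Which pairs of atoms are newly joined? None: every bond of the products links atoms already bonded in the reactant.

What is the reactant, then? You are looking at a bicyclic lactone, and three bridges of two atoms each span its two bridgehead carbons. C4 and C11 are those bridgeheads. The bridge O5-C7 is the ester link, and C7 bears the carbonyl oxygen. The other two bridges are the double bonds C10-C1 and C8-C2.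

And the product side? One molecule is carbon dioxide, made of C7 and its two oxygens; there O5-C7 rises to a double bond. The other is a benzene ring built from the six carbons C1, C2, C4, C8, C10 and C11. In that ring C11-C8, C11-C10, C2-C4 and C4-C1 gain double-bond character, while C10-C1 and C8-C2 lose double-bond character. What sits on the reacting carbons? C11 carries the trifluoromethyl group and C4 a hydrogen, and the neighbouring ring carbon C10 carries a methyl group.

The level is B3LYP-D3(BJ)/def2-SVP in the gas phase, for geometries and harmonic frequencies too; the class is one in which one molecule becomes two; for both reaction energies the reactant side's energy is taken off the product side's: a difference between the separate, relaxed molecules of the two sides. A correction of -1.8 kcal/mol leads from this step's reaction energy of -48.8 kcal/mol in electronic energy to -50.6 kcal/mol with zero-point energy. Zero-point energy is what vibrations hold even at absolute zero; one molecule ends as two, so some vibrations have turned into free motion, and the product side holds less zero-point energy. Taking every class together, over 8,144 computed steps in which one molecule becomes two, none larger than 24 non-hydrogen atoms, the median correction is -3.8 kcal/mol, four in five from -5.0 kcal/mol to -2.4 kcal/mol; a step of an unknown class can go by this: take 3.8 kcal/mol off its electronic reaction energy, give or take 1.4 kcal/mol. -2.1 kcal/mol is the median correction of 367 counted steps of this one class; four in five of them lie from -2.4 kcal/mol to -1.6 kcal/mol; this step's own correction lies inside that range. To estimate the reaction energy with zero-point energy of a further step of this class, take 2.1 kcal/mol off its electronic reaction energy and allow 0.5 kcal/mol, that range's farthest reach from its median; the margins told here describe the correction's spread, not the reaction energy's accuracy. Here the rule by the count of molecules yields -52.6 kcal/mol and the calculation -50.6 kcal/mol: a gap of 2.0 kcal/mol, outside that rule's margin of 1.4 kcal/mol. By the class's median, -48.8 kcal/mol less 2.1 kcal/mol, the estimate for this step is -50.9 kcal/mol: a gap of 0.3 kcal/mol to the computed -50.6 kcal/mol, inside the class's margin of 0.5 kcal/mol; here the class's rule comes nearer.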